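I begin with the drawing: `c1[n:3]c2c(nc1N/N=C/c1cccc([N+]([O-])=O)c1)cccc2.[CH2:9]([Br:2])C=C>>c12ccccc1[n+:3](cc(n2)N/N=C/c1cc([N+]([O-])=O)ccc1)[CH2:9]C=C.[Br-:2]`. C9 is a methylene carbon. It carries Br2 and a vinyl group. N3 is a ring nitrogen with no hydrogen on it. Its neighbours are a ring carbon bearing one hydrogen and a carbon shared with the fused benzene ring. The ring carbon beyond that hydrogen-bearing carbon holds the side chain, which ends in a nitrophenyl group. Comparing the two sides, I see that N3-C9 forms and C9-Br2 breaks. In the product N3 carries a positive charge and Br2 stands alone as bromide. The change drawn is a halide displacement at carbon by the ring nitrogen of a pyridine-type ring.

Now I ask three things. How high is the saddle point? Does that height stay put when I change the kind of energy? Does it stay put when I change the zero?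

I fix the convention now: barriers count from the separated molecules, in gas-phase electronic energy, save where noted. Structures and energies are those of the neural network potential OrbMol v2. My first value for the saddle point is a 31.9 kcal/mol barrier in electronic energy above the separate molecules. The barrier is that of one initial conformer.

I write that down and move on. The next kind of energy I have is free energy, with low modes treated after Grimme. In that treatment each vibration's entropy lies between that of a harmonic oscillator and that of a free rotor, the softer the vibration the closer to the rotor, while zero-point energy and enthalpy stay harmonic. The barrier from the separated molecules grows by 14.2 kcal/mol when free energy (298 K and 1 atm, low modes treated after Grimme) is used instead of electronic energy. The value I note is a 46.1 kcal/mol barrier in free energy above the separated molecules.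

Now the zero. Which zero stands under each number, and how far apart do the two candidates lie? From the complex of both partners the electronic barrier is 5.7 kcal/mol higher than from the isolated molecules. Back in electronic energy, I record a 37.6 kcal/mol barrier in electronic energy above the two partners' complex. Then, in free energy, I record a 38.9 kcal/mol barrier in free energy above the complex of the two partners. The potential was fitted to ωB97M-V with def2-TZVPD.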